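`N#CC[C:4](CC#N)=[O+:6][O-:3].COC(C[OH:8])OC`

Bonds to make: C4-O8 and O3-H8. Bond to break: O8-H8. On top of those, C4-O6 drops to a single bond. The step as drawn, with labels on the reacting atoms: `N#CC[C:4](CC#N)=[O+:6][O-:3].COC(C[OH:8])OC>>COC(C[O:8][C:4](CC#N)(CC#N)[O:6][OH:3])OC`. As drawn, from left to right, this step is an addition of the O-H bond of a single water or alcohol molecule across a carbonyl oxide, computed in the gas phase.

Reading the left partner, `N#CC[C:4](CC#N)=[O+:6][O-:3]`: C4 carries two cyanomethyl arms and a double bond to O6, O6 has the positive formal charge, and O3, bonded to O6, has the negative one. The right partner, `COC(C[OH:8])OC`, has its hydroxyl group at one end: O8 carries H8 and sits on a methylene carbon, and the next carbon bears two methoxy groups. The cyano and methoxy groups stay as drawn on both sides. In `COC(C[O:8][C:4](CC#N)(CC#N)[O:6][OH:3])OC`, C4 has four single-bonded neighbours: O8, O6 and the two cyanomethyl arms. H8 has moved from O8 to O3, and O3 keeps its bond to O6. Both formal charges are gone.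

Three things to pin down along the path: the height of the climb, the place of the transition state, and how the bonds time their change. Conventions for everything that comes next: unless something else is named, barriers are counted from the complex of the two partners and given in electronic energy, in the gas phase, at B3LYP-D3(BJ)/def2-SVP. Also, by bond order is meant the Wiberg bond order in the IAO basis. The path has a single stage.

On the climb, look at C4, O8, O3 and H8: the point at 24% of the stretch of the path in which the bonds change has an electronic energy at B3LYP-D3(BJ)/def2-SVP in the gas phase of 6.1 kcal/mol above the complex of the two partners, with 2.12 Å for C4-O8 (bond order 0.23), 1.63 Å for O3-H8 (0.18), 1.02 Å for O8-H8 (0.69).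

How high is the barrier? In the calculation the climb comes out as a 6.5 kcal/mol barrier at B3LYP-D3(BJ)/def2-SVP in the gas phase, in electronic energy, above the complex of the two partners, and beside it stands a 6.4 kcal/mol barrier at ωB97M-V/def2-TZVP//B3LYP-D3(BJ)/def2-SVP in the gas phase, in electronic energy, above the complex of the two partners.

Where does the transition state lie? The transition state is reached at 34% of the stretch of the path in which the bonds change. How far have the forming and breaking bonds moved by then? At the transition state the three forming and breaking bonds stand, on average, at 25% of their change in bond order; under 40% counts as early and over 60% as late, so it is early; the per cent of the stretch measures something else, the place on the way.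

Do O3-H8 and O8-H8, the two bonds at H8, change together or one after the other? Along the path O3-H8 and O8-H8 change together. Which of them stands further along at the transition state? At the transition state, O3-H8 and O8-H8 are about equally far along. And where on the stretch does each of the three bonds reach the middle of its change? C4-O8 reaches half of its change at 46% of the stretch of the path in which the bonds change, O3-H8 reaches half of its change at 45% of that stretch, and O8-H8 reaches half of its change at 46% of that stretch.

Now the atoms to watch are C4 and O8, and H8 between O3 and O8: the point at 95% of the stretch of the path in which the bonds change has an electronic energy at B3LYP-D3(BJ)/def2-SVP in the gas phase of 27.3 kcal/mol below the complex of the two partners, with 1.43 Å for C4-O8 (bond order 0.94), 0.98 Å for O3-H8 (0.79), 1.82 Å for O8-H8 (0.07). The path goes on beyond the point at 95% of that stretch: the energy there is still 5.7 kcal/mol above the minimum at the product end of the path. The step as a whole comes to a -33.0 kcal/mol reaction energy at B3LYP-D3(BJ)/def2-SVP in the gas phase, in electronic energy, between the minima at the two ends of the path.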